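What happens when this carbene meets this alkyne, and how high is the climb?

Good question, so let us take it slowly and begin with the drawing. The carbene `[F:4][C:7][F:2]` has two fluorines on C7, namely F4 and F2. The alkyne `CC(C)(CC#N)[C:1]#[CH:3]` has C1 and C3 joined by a triple bond. C3 carries a hydrogen, and C1 carries a quaternary carbon with two methyl groups and a cyanomethyl arm. The whole step reads `[F:4][C:7][F:2].CC(C)(CC#N)[C:1]#[CH:3]>>CC(C)(CC#N)[C:1]1=[CH:3][C@@:7]1([F:4])[F:2]`.

The step drawn here, read from left to right, is an addition of a singlet carbene to an alkyne (a cyclopropene forms).

Two bonds form, C7-C3 and C7-C1. The product `CC(C)(CC#N)C1=CC1(F)F` holds a three-membered ring.

Before any numbers, here is how a forecaster reasoned from the structures. The forecaster reasoned that the path would have a single transition state and run in one stage. The forecaster reasoned that the fluorine lone pairs would temper the empty orbital on C7, and it judged an alkyne to be a poorer partner than an alkene. Both points should make for a real barrier. The forecaster expected C7-C3 to form before C7-C1. The forecaster reasoned that C3 would be open and that C1 would be shielded by the quaternary carbon beside it. It reasoned too that positive character would build up at C1, where the alkyl substituent would stabilise it. The forecaster expected ring closure to release considerable energy, so the transition state should be early, with long forming bonds.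

Now let us walk the path from the reactant end. What follows is electronic energy at B3LYP-D3(BJ)/def2-SVP in the gas phase wherever nothing else is named, with each barrier counted from the complex of the two partners. The charges are IAO charges and the bond orders are of Wiberg's kind, in the IAO basis.

For C7-C3 and C7-C1, 25% into the stretch of the path in which the bonds change, the electronic energy at B3LYP-D3(BJ)/def2-SVP in the gas phase stands at 7.3 kcal/mol above the complex of the two partners; C7-C3 is 2.65 Å long (bond order 0.17), C7-C1 is 2.24 Å long (0.18).

Where does the transition state lie? The transition state comes at 40% of the stretch of the path in which the bonds change. The blind forecast that the transition state would be early holds: the two forming bonds have made 37% of their change in bond order at the transition state, on average: by that measure (under 40% early, over 60% late) it is early; where it lies on the way, in per cent of the stretch, is another measure.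

How high is that saddle point? The calculation gives a barrier in electronic energy above the complex of the two partners at ωB97M-V/def2-TZVP//B3LYP-D3(BJ)/def2-SVP in the gas phase that comes to 14.4 kcal/mol, and next to it stands a barrier in electronic energy above the complex of the two partners at B3LYP-D3(BJ)/def2-SVP in the gas phase that comes to 9.5 kcal/mol. The blind forecast of 11.0 kcal/mol for the barrier in electronic energy above the complex of the two partners at B3LYP-D3(BJ)/def2-SVP in the gas phase came out 1.5 kcal/mol too high, which counts as a hit.

Do the two bonds change together or one after the other? C7-C3 reaches half of its change at 52% of the stretch of the path in which the bonds change, and C7-C1 reaches half of its change at 45% of that stretch. The blind forecast that C7-C3 would change before C7-C1 along the path has the numbers leaning against it: they put C7-C1 ahead, though not by enough on every measure for a firm call.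

As to the shape of the path, the forecast that the path would run in one stage holds: the path runs in one stage.

Looking again at C7-C3 and C7-C1, 48% into the stretch of the path in which the bonds change, the electronic energy at B3LYP-D3(BJ)/def2-SVP in the gas phase stands at 8.4 kcal/mol above the complex of the two partners; C7-C3 is 2.42 Å long (bond order 0.47), C7-C1 is 1.81 Å long (0.58).

The point at 48% of that stretch is not the path's end: its energy stands 60.5 kcal/mol above the minimum at the product end of the path. The step comes to a reaction energy of -52.1 kcal/mol in electronic energy between the minima at the two ends of the path at B3LYP-D3(BJ)/def2-SVP in the gas phase.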